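Start with what the structures show, before asking anything of them: `[OH+]=C([CH:1]=[CH2:4])/[CH:7]=[CH:9]/c1cccc(C(F)(F)F)c1>>OC1=[CH:7][C@@H:9](c2cccc(C(F)(F)F)c2)[CH2:4][CH+:1]1`. The reactant is a chain around a central, unlabelled carbon, which carries an oxygen with one hydrogen and the formal positive charge. On one side of that carbon stands C1, doubly bonded to the methylene end C4. On the other side stands C7, doubly bonded to C9. C9 bears a phenyl ring with a trifluoromethyl group at the meta position, and C4 carries two hydrogens and no other group. C4-C9 forms as a new bond, joining those two ends. C4-C1 drops to a single bond, and C7-C9 drops to a single bond, while the central carbon's bond to C7 rises to a double bond and its bond to oxygen drops to a single bond. The product as drawn holds a five-membered ring. Its formal positive charge stands on C1, and the oxygen keeps its hydrogen as a neutral hydroxyl group. The step drawn here, read from left to right, is a Nazarov cyclisation.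

None of this says what the step costs in energy, and a sceptic wants to know what any such figure rests on. The saddle point and the minima on both sides were optimised at B3LYP-D3(BJ)/def2-SVP, and every other level named below is a single point on those geometries. That leaves three open questions. How high is the barrier at the geometry's own level? What does each other level give for it? By how much does each differ from the geometry's own number?

What follows is electronic energy at B3LYP-D3(BJ)/def2-SVP in the gas phase wherever nothing else is named, with each barrier counted from the reactant at its lowest located minimum. The saddle point of this step comes with a 26.7 kcal/mol barrier in electronic energy above the reactant at its lowest located minimum at B3LYP-D3(BJ)/def2-SVP in the gas phase.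

Now the single points. One of them gives a 23.7 kcal/mol barrier in electronic energy above the reactant at its lowest located minimum at M06-2X/def2-TZVP//B3LYP-D3(BJ)/def2-SVP in the gas phase. A further one brings a 21.7 kcal/mol barrier in electronic energy above the reactant at its lowest located minimum at PBE0-D3(BJ)/def2-TZVP//B3LYP-D3(BJ)/def2-SVP in the gas phase. Another yields a 22.3 kcal/mol barrier in electronic energy above the reactant at its lowest located minimum at ωB97M-V/def2-TZVP//B3LYP-D3(BJ)/def2-SVP in the gas phase. The remaining one comes to a 23.5 kcal/mol barrier in electronic energy above the reactant at its lowest located minimum at ωB97X-D/def2-SVP//B3LYP-D3(BJ)/def2-SVP in the gas phase.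

What separates the two ends of the step, reactant and product? The step starts from a reaction energy of 15.7 kcal/mol in electronic energy between the separate, relaxed molecules of the two sides at B3LYP-D3(BJ)/def2-SVP in the gas phase. Next stands a reaction energy of 12.4 kcal/mol in electronic energy between the separate, relaxed molecules of the two sides at M06-2X/def2-TZVP//B3LYP-D3(BJ)/def2-SVP in the gas phase. Then comes a reaction energy of 9.0 kcal/mol in electronic energy between the separate, relaxed molecules of the two sides at PBE0-D3(BJ)/def2-TZVP//B3LYP-D3(BJ)/def2-SVP in the gas phase. The fourth entry is a reaction energy of 9.3 kcal/mol in electronic energy between the separate, relaxed molecules of the two sides at ωB97M-V/def2-TZVP//B3LYP-D3(BJ)/def2-SVP in the gas phase. Closing the series is a reaction energy of 9.0 kcal/mol in electronic energy between the separate, relaxed molecules of the two sides at ωB97X-D/def2-SVP//B3LYP-D3(BJ)/def2-SVP in the gas phase.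

One question remains: how large is each difference in the barrier, and in which direction? Taking the levels in the same order, going from B3LYP-D3(BJ)/def2-SVP to M06-2X/def2-TZVP//B3LYP-D3(BJ)/def2-SVP, in electronic energy in the gas phase, lowers the barrier, counted from the reactant at its lowest located minimum, by 2.9 kcal/mol. Next, going from B3LYP-D3(BJ)/def2-SVP to PBE0-D3(BJ)/def2-TZVP//B3LYP-D3(BJ)/def2-SVP, in electronic energy in the gas phase, lowers the barrier, counted from the reactant at its lowest located minimum, by 5.0 kcal/mol. For the third single point, going from B3LYP-D3(BJ)/def2-SVP to ωB97M-V/def2-TZVP//B3LYP-D3(BJ)/def2-SVP, in electronic energy in the gas phase, lowers the barrier, counted from the reactant at its lowest located minimum, by 4.4 kcal/mol. Finally, going from B3LYP-D3(BJ)/def2-SVP to ωB97X-D/def2-SVP//B3LYP-D3(BJ)/def2-SVP, in electronic energy in the gas phase, lowers the barrier, counted from the reactant at its lowest located minimum, by 3.1 kcal/mol.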